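What can I read off this step from its structures alone, atom by atom?

Look at the groups on and next to the reacting atoms, as the drawing has them: `COC(=O)C[CH2:8][C:7](=O)[CH:2]=[N+:3]=[N-:4]>>COC(=O)C[CH2:8][CH:2]=[C:7]=O.[N:3]#[N:4]`. The step drawn here, read from left to right, is a Wolff rearrangement.

On the left stands a single molecule, `COC(=O)C[CH2:8][C:7](=O)[CH:2]=[N+:3]=[N-:4]`, an open chain with no ring anywhere in it. At one end, C2 carries one hydrogen and the diazo group, made up of N3 and N4, with a formal positive charge on N3 and a formal negative charge on N4. C2 is bonded to the carbonyl carbon C7, which holds its oxygen by a double bond. The other single bond of C7 goes to C8, a methylene carbon. So C2 and C8 are both neighbours of C7, and they are not bonded to each other. Beyond C8 come a further methylene carbon and then a methyl ester group, and none of the bonds out there changes.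

Now for the changes, which all lie among C2, C7, C8, N3 and N4. Two bonds break: C2-N3, which sets N3 and N4 free of the carbon chain, and C8-C7. One bond forms, C8-C2. C7-C2 rises to a double bond. N3-N4 is drawn as a double bond on the left and as a triple bond on the right, in dinitrogen, `N#N`. The other product, `COC(=O)C[CH2:8][CH:2]=[C:7]=O`, is a ketene: C7 now bears its oxygen and C2 by double bonds, and C2 bears its hydrogen and C8.

Gas phase, electronic energies, barriers from the reactant at its lowest located minimum; the geometries come from B3LYP-D3(BJ)/def2-SVP. From B3LYP-D3(BJ)/def2-SVP to B3LYP-D3(BJ)/def2-TZVP this step's barrier goes from 43.5 kcal/mol to 38.0 kcal/mol: by -5.5 kcal/mol. That move has a median of -5.7 kcal/mol in its class (97 steps computed alike) and runs from -6.3 kcal/mol to -4.9 kcal/mol in eight of ten: this step lies inside that span. In eight of ten or more of these steps the class's median, added to the barrier at B3LYP-D3(BJ)/def2-SVP, gave the barrier at B3LYP-D3(BJ)/def2-TZVP to within 0.8 kcal/mol: on a next step of the class computed alike allow for that much. This step's own sum, 37.8 kcal/mol, misses its barrier at B3LYP-D3(BJ)/def2-TZVP by 0.2 kcal/mol: within the allowance.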